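Look at the two molecules before anything else. The first partner is `[O:10]=[C:1]=[CH2:8]`: C1 sits in the middle, with O10 on one side and the methylene carbon C8 on the other. The second partner is `C=C(C)[CH:7]([OH:5])[NH2:9]`: C7 bears three things at once, namely the hydroxyl group with O5 and H5, the amino nitrogen N9, and a vinyl group with a methyl branch. The products are `C=C(C)[CH:7]=[O:5]` and `[CH3:8][C:1](=[O:10])[NH2:9]`.

Which bonds have to change? Read them off the drawings. C1-N9 forms and C8-H5 forms. H5-O5 breaks and N9-C7 breaks. C7-O5 rises to a double bond, and C8-C1 drops to a single bond. Now count the atoms that take part: O5, H5, C8, C1, N9 and C7 close a ring of six at the transition state, and O10 stands outside that ring.

What would you say of this without a computer? A forecaster who saw only the structures expected the nitrogen to attack the central carbon of the ketene as the cheapest motion. It reasoned that negative charge would then gather on the methylene carbon, and that the hydrogen would move only once that charge had gathered. The forecaster argued that the hydroxyl hydrogen should therefore start after the new bond to nitrogen. The forecaster pictured an easy attack and then a costlier phase of hydrogen transfer and cleavage, so it expected a profile in two stages through one transition state. That transition state should sit in the middle of the path, the forecaster thought. For the barrier it expected a cheap attack made dearer by forcing the hydrogen onto carbon and by separating charge.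

Now follow the path itself. Two conventions come beforehand: unless something else is named, an energy here is an electronic energy at B3LYP-D3(BJ)/def2-SVP in the gas phase, and a barrier is counted from the complex of the two partners. Also, the bond orders are of Wiberg's kind, in the IAO basis and the charges are IAO charges.

Start at the reactant end and look at the four bonds of the ring, above all at the distance between nitrogen and the ketene carbon. 1% into the stretch of the path in which the bonds change, the electronic energy at B3LYP-D3(BJ)/def2-SVP in the gas phase stands at 1.9 kcal/mol above the complex of the two partners; C8-H5 is 2.29 Å long (bond order 0.04), C1-N9 is 2.20 Å long (0.22), H5-O5 is 0.97 Å long (0.81), N9-C7 is 1.47 Å long (0.96).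

Where does the energy reach its top? Go on along the path and keep your eye on the same four bonds, this time with the hydrogen between O5 and C8 in view. 61% into that stretch the energy stands at 10.1 kcal/mol; C8-H5 is 1.48 Å long (bond order 0.39), C1-N9 is 1.53 Å long (0.83), H5-O5 is 1.19 Å long (0.47), N9-C7 is 1.71 Å long (0.66). This point is the saddle point: the transition state comes at 61% of the stretch of the path in which the bonds change. On its position, the blind forecast that the transition state would be central holds: judged by how far the bond changes have come, the transition state is central.

Do the bonds move one after the other? For the bond to nitrogen, C1-N9 reaches half of its change at 41% of the stretch of the path in which the bonds change. For the bond that gives up the hydrogen, H5-O5 reaches half of its change at 62% of that stretch. The blind forecast that C1-N9 would change before H5-O5 along the path holds: along the path H5-O5 lags behind C1-N9. And the two bonds that share H5? In the calculation along the path H5-O5 and C8-H5 change together. As for the form of the profile, the blind forecast that the path would run in two stages does not hold: along the path the bonds change in one stage.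

How high is the climb, then? The path's top corresponds to a barrier in electronic energy above the complex of the two partners at B3LYP-D3(BJ)/def2-SVP in the gas phase that comes to 10.1 kcal/mol. A single-point energy on the same geometries gives a barrier in electronic energy above the complex of the two partners at ωB97M-V/def2-TZVP//B3LYP-D3(BJ)/def2-SVP in the gas phase that comes to 16.1 kcal/mol. Regarding the height, the blind forecast of 22.0 kcal/mol for the barrier in electronic energy above the complex of the two partners at B3LYP-D3(BJ)/def2-SVP in the gas phase lies 11.9 kcal/mol over the calculated value.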